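Can you take me through this step, bond by bond, and tell me what to allow for in its barrier?

Look at what sits on and next to the reacting atoms, as the drawing has them: `[H]/N=C(\C)[C:1]1=[CH:6][CH2:8]/[C:9]1=N/[H]>>[H]/N=C(\C)[C:1]([CH:6]=[CH2:8])=[C:9]=N`. What is called its class here: steps of two public data sets, computed anew, whose bonds form, break and change in order between the same elements and in the same pattern as this one's.

The reactant is one molecule, and it holds a four-membered carbon ring made of C1, C6, C8 and C9. C1 carries a side chain outside the ring: a carbon that bears a methyl group and a double bond to a nitrogen with one hydrogen. C9, the ring neighbour of C1, bears no hydrogen; it has a double bond to a second nitrogen outside the ring, and this nitrogen also has one hydrogen. C6 bears one hydrogen and is joined to C1 by the carbon-carbon double bond of the ring. C8 is a methylene carbon, and it links C6 to C9.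

Now take the changes one bond at a time. The ring bond C8-C9 breaks, and no bond forms between atoms that were apart in the reactant. C8-C6 rises to a double bond. C1-C6 drops to a single bond. C9-C1 rises to a double bond. The side chain on C1 and the double bond from C9 to its nitrogen stand as they did in the drawing of the reactant.

The product is an open chain. New in it is a vinyl group on C1, with C8 as its methylene end, and a run of two adjacent double bonds from C1 through C9 to nitrogen, which leaves C9 bearing only those two double bonds.

Gas phase, electronic energies, barriers from the minimum at the reactant end of the path; the geometries come from B3LYP-D3(BJ)/def2-SVP. -0.4 kcal/mol: by so much this step's barrier moves from B3LYP/def2-SVP, 34.7 kcal/mol, to B3LYP-D3(BJ)/def2-SVP, 34.3 kcal/mol. The class's own record, 40 steps computed alike: a median move of -0.4 kcal/mol, eight of ten from -0.7 kcal/mol to -0.1 kcal/mol: this step lies inside that span. In eight of ten or more of these steps the class's median, added to the barrier at B3LYP/def2-SVP, gave the barrier at B3LYP-D3(BJ)/def2-SVP to within 0.3 kcal/mol: on a next step of the class computed alike allow for that much. For this step too the sum came within the allowance: 34.3 kcal/mol, 0.0 kcal/mol from its barrier at B3LYP-D3(BJ)/def2-SVP; with nothing added the two barriers lie 0.4 kcal/mol apart; this step is one of the 40 steps counted.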